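Let me read the reactant as drawn, `C=[C:9]=[N:7][C:6]1(N)[CH2:8][C:5]1(C)[NH2:3]`. A three-membered ring: C5, C6, C8. C6 carries an amino group and the nitrogen N7. N7 is doubly bonded to C9, and C9 is doubly bonded to a terminal methylene. C5 carries a methyl group and the amino nitrogen N3. C8 is the plain methylene corner of the ring.

Now the product, `C=[C:9](/[N:7]=[C:6](/N)[C:5](C)=[CH2:8])[NH2:3]`. It is an open chain. N3 sits on C9. C8 is a terminal methylene on C5.

I list what must happen. C9-N3 forms. C6-C8 breaks. C5-N3 breaks. C9-N7 drops to a single bond. C6-N7 rises to a double bond. C5-C8 rises to a double bond. The reacting atoms make a ring of six: C9, N7, C6, C8, C5, N3. I count them again. Six.

What would one expect with only the structures in hand? The forecaster reasoned that C9 is the electrophilic carbon of the cumulated unit and that N3 would attack it as the opening move. It reasoned that C6-C8 would give way only once the new bond was substantially made. The forecaster argued that C6 would by then be taking on imine character and that C5 would be letting go of its nitrogen. The product was expected to lie well below the reactant. The forecaster concluded that the transition state should come early, ahead of the ring opening, and that the remaining reorganisation would run as a second stage beyond the top. For the height, the forecaster thought that opening the small ring and consuming the cumulene would offset the cost of cutting two sigma bonds.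

Now I walk the path. Two conventions before any number. On energies: what follows is electronic energy at B3LYP-D3(BJ)/def2-SVP in the gas phase wherever nothing else is named, with each barrier counted from the minimum at the reactant end of the path. On bonds: by bond order is meant the Wiberg bond order in the IAO basis.

I start at the reactant end and look at three things: the N3 to C9 gap, the ring bond, and the hold of C5 on N3. The calculation gives that at 1% of the stretch of the path in which the bonds change the electronic energy at B3LYP-D3(BJ)/def2-SVP in the gas phase is 9.2 kcal/mol above the minimum at the reactant end of the path, with C9-N3 at 2.18 Å (bond order 0.21), C6-C8 at 1.51 Å (0.94), C5-N3 at 1.42 Å (1.05).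

Next I go to the top of the profile and look at the same three bonds. There, at 54% of that stretch the energy is 33.7 kcal/mol, with C9-N3 at 1.58 Å (bond order 0.80), C6-C8 at 1.97 Å (0.51), C5-N3 at 1.52 Å (0.86).

Where is that top within the stretch? On the position: the blind forecast that the transition state would be early does not hold: judged by how far the bond changes have come, the transition state is central.

Which bond moves when? On the sequence: the forecast that C9-N3 would change before C6-C8 along the path holds: along the path C6-C8 lags behind C9-N3. For the nitrogen's old bond, along the path C9-N3 changes before C5-N3.

Is there a stop on the way? On the shape of the path: the blind forecast that the path would run in two stages holds: the path runs in two stages through a single transition state, with no minimum between them.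

How high is the climb? The calculation gives a barrier of 33.7 kcal/mol in electronic energy above the minimum at the reactant end of the path at B3LYP-D3(BJ)/def2-SVP in the gas phase. A single point on the same geometry gives a barrier of 34.6 kcal/mol in electronic energy above the minimum at the reactant end of the path at ωB97M-V/def2-TZVP//B3LYP-D3(BJ)/def2-SVP in the gas phase. On the height: the blind forecast of 30.0 kcal/mol for the barrier in electronic energy above the minimum at the reactant end of the path at B3LYP-D3(BJ)/def2-SVP in the gas phase came out 3.7 kcal/mol too low.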